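`C[NH:9]C.C#[C:4][CH:7](C)C`

Groups at the reacting atoms as drawn: two methyl groups and H9 on N9, two methyl groups and one hydrogen on C7, and C4 right next to C7: `C[NH:9]C.C#[C:4][CH:7](C)C>>C[N:9](C)[CH:7](C)C.C#[CH:4]`. A carbon-hydrogen bond forms, a carbon-nitrogen bond forms, a carbon-carbon bond breaks and a hydrogen-nitrogen bond breaks: this pattern the step shares with the other members of its class, steps that start from two molecules, all from a public data set, all recomputed alike. For the class it counts which bonds change and which of them share an atom, nothing else in the molecules; no member has more than 10 non-hydrogen atoms. On the reactant side, `C[NH:9]C` is dimethylamine, a secondary amine, and H9 is the one hydrogen on its nitrogen. The other molecule, `C#[C:4][CH:7](C)C`, is a terminal alkyne with an isopropyl group on its inner alkyne carbon. That inner carbon is C4, and C7 is the branching carbon of the isopropyl group. C4 bears no hydrogen in the reactant: its neighbours are C7 and the unlabelled end carbon of the alkyne. C7 is a saturated carbon, and its one bond into the reacting set of atoms is the bond to C4. N9-H9 breaks and C7-C4 breaks, while C4-H9 forms and C7-N9 forms. At the saddle point the reacting atoms C4, H9, N9 and C7 form a ring of four atoms. New on the product side are `C[CH:7](C)[N:9](C)C`, a tertiary amine with the isopropyl group on nitrogen, and `C#[CH:4]`, acetylene, with the former H9 on C4. The geometries come from B3LYP-D3(BJ)/def2-SVP; the barriers, electronic energies in the gas phase, count from the separated molecules. 86.6 kcal/mol at B3LYP-D3(BJ)/def2-SVP, 93.8 kcal/mol at ωB97M-V/def2-TZVP: this step's barrier moves by +7.2 kcal/mol between the two. Of its class 90 steps are computed alike: for them that move has a median of +7.3 kcal/mol, and eight of ten lie between +3.6 kcal/mol and +8.7 kcal/mol: this step lies inside that span. A next step of this class computed alike: its barrier at B3LYP-D3(BJ)/def2-SVP plus the class's median, give or take 3.7 kcal/mol, is what to expect at ωB97M-V/def2-TZVP: it held in eight of ten or more of these steps. Taken as it is, this step's barrier at B3LYP-D3(BJ)/def2-SVP misses the one at ωB97M-V/def2-TZVP by 7.2 kcal/mol; once the median is added the distance is 0.1 kcal/mol (the sum: 93.9 kcal/mol): within the allowance. This step belongs to the 90 steps counted.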